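On both sides of the step every bond stays as drawn, and each amide keeps its carbonyl oxygen, the hydrogen on its nitrogen and its ring on that nitrogen. The step, each time, is a rotation about the bond from carbon to nitrogen of an N-aryl amide. Only the arrangement around that axis changes, together with whatever turns alongside it. The energies and coordinates are those of the neural network potential OrbMol v2.

The first case is `CS(=O)(=O)c1ccc([C@H:5](CC2CCCC2)[C:6]([NH:1][c:2]2ncccn2)=[O:4])cc1Cl`, compound P. A pyrimidine ring sits on N1, joined through C2, the carbon between both ring nitrogens, while C5 beside the carbonyl carries a cyclopentylmethyl chain and a phenyl ring bearing chlorine and a methylsulfonyl group. The second is `CCOC(=O)Cc1n[nH:11][c:12]([NH:9][C:10]([c:7]2ccc(Br)cc2)=[O:8])n1`, compound Q. Here N9 carries a triazole ring through C12, whose ring neighbour is the nitrogen bearing H11, and C10 carries a bromophenyl ring through C7, with an ethyl ester arm on the far ring carbon of the triazole. The third is `Cc1cc[o:17]c1[C:19]([NH:15][c:16]1c(F)cc(N2C(=O)c3ccccc3C2=O)cc1F)=[O:18]`, compound R. A methylfuran sits on C19, with its ring oxygen O17 next to the carbon joined to C19, and N15 carries through C16 a phenyl ring with fluorine on both neighbours of C16 and a phthalimide nitrogen at the opposite end.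

How do the three barriers rank? The geometry of each path comes first, and the energies after it. Each molecule has one located transition state here, and more may exist.

The side of O4 of compound P is held by C2 in the form it leaves and by H1 in the form it reaches. C6-N1 of compound P is 1.38 Å in the form it leaves, 1.45 Å in the transition state and 1.41 Å in the form it reaches. A turn about C5-C6 of compound P comes with the motion.

In the form it leaves C12 of compound Q stands on the side of O8, and in the form it reaches H9 does. C10-N9 of compound Q reads 1.46 Å at the transition state, against 1.37 Å in the form it leaves and 1.39 Å in the form it reaches. The distance H11···O8 of compound Q is 2.1 Å in the form it leaves, 4.4 Å at the saddle point and 4.9 Å in the form it reaches. C12-N9 of compound Q turns as well on the way. The group joined through C10-C7 of compound Q turns as well.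

In the form it leaves C16 of compound R stands on the side of O18, and in the form it reaches H15 does. C19-N15 of compound R moves from 1.38 Å through 1.45 Å in the transition structure to 1.38 Å. H15···O17 of compound R is 2.2 Å in the form it leaves, 3.4 Å in the transition structure and 3.8 Å in the form it reaches. N15-C16 of compound R turns as well on the way.

OrbMol v2 imitates ωB97M-V in def2-TZVPD. The energies below belong to these same stationary points. The measure is gas-phase electronic energy, from the starting form.

The first path crosses a saddle point 8.0 kcal/mol above the start for compound P, and the end of compound P lies 5.8 kcal/mol above the start. The second path carries a barrier of 18.9 kcal/mol for compound Q, and the step of compound Q ends 9.0 kcal/mol above its start. The third path carries a barrier of 13.3 kcal/mol for compound R, and the second minimum of compound R sits 3.2 kcal/mol above the first. One starting conformer of each molecule was followed.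

Set side by side, the saddle points give one ordering. The barriers rise in the order compound P, compound R, compound Q.

The sulfonyl, ester and phthalimide groups all lie at the far ends of their drawings, well away from the amide. These molecules differ in more than the groups next to the axis.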